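The groups on and next to the reacting atoms can be read straight off the drawing: `N#CC[C:4](=[CH2:7])[CH2:6][O:5][S@:1](=O)c1ccccc1>>N#CC[C:4]([CH2:7][S:1](=O)(c1ccccc1)=[O:5])=[CH2:6]`. The step drawn here, read from left to right, is a [2,3] rearrangement of an allyl sulfinate to an allyl sulfone. On the left, `[CH2:7]=[C:4](CC#N)[CH2:6][O:5][S@:1](=O)c1ccccc1`, the sulfur S1 carries a phenyl group, a doubly bonded oxygen with no label, and the singly bonded O5, and S1 is drawn with a defined configuration. O5 links S1 to the methylene carbon C6. C6 sits on C4, the inner carbon of a terminal alkene, and C7 is the methylene end of that alkene. C4 also bears a cyanomethyl group, with one methylene between C4 and the cyano group. A synthetic chemist reads this as an oxygen-linked sulfur on one side of a short carbon chain and a bare alkene end on the other. At the saddle point the reacting atoms form a ring of five atoms. In the product, `[CH2:6]=[C:4](CC#N)[CH2:7][S:1](=O)(=[O:5])c1ccccc1`, a new bond C7-S1 forms and C6-O5 breaks. O5-S1 rises to a double bond, which makes S1 a sulfone sulfur bearing two oxygens, the phenyl group and C7. C7-C4 drops to a single bond and C4-C6 rises to a double bond, so C6 is now the methylene end of the alkene and C7 is a methylene carbon on sulfur. Barriers from the reactant at its lowest located minimum, in electronic energy, in the gas phase, on geometries optimised at B3LYP-D3(BJ)/def2-SVP. At B3LYP-D3(BJ)/def2-SVP this step's barrier is 37.4 kcal/mol, at B3LYP-D3(BJ)/def2-TZVP 30.2 kcal/mol: a move by -7.2 kcal/mol. The moves of 98 steps computed alike in its class have the median -7.1 kcal/mol; eight of ten moves range from -7.8 kcal/mol to -6.1 kcal/mol: this step lies inside that span. For a next step computed alike expect the barrier at B3LYP-D3(BJ)/def2-TZVP within 1.0 kcal/mol of its barrier at B3LYP-D3(BJ)/def2-SVP plus the class's median: in the class itself that held for eight of ten or more of the steps. With nothing added this step's barriers at B3LYP-D3(BJ)/def2-SVP and at B3LYP-D3(BJ)/def2-TZVP lie 7.2 kcal/mol apart; once the median is added the distance is 0.1 kcal/mol (the sum: 30.3 kcal/mol): within the allowance. This step does not belong to the 98 steps counted.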